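The bonds to be made in `[CH:8]#[N+:2][CH2-:7].CC(C)O[CH:4]=[C:5](C)C>>CC(C)O[C@H:4]1[CH:8]=[N:2][CH2:7][C:5]1(C)C`, path 2, are C8-C4 and C7-C5, and C4-C5 drops to a single bond and C8-N2 to a double bond. The same two molecules can also meet the other way round, as path 1, `[CH:8]#[N+:2][CH2-:7].CC(C)O[CH:4]=[C:5](C)C>>CC(C)O[C@H:4]1[CH2:7][N:2]=[CH:8][C:5]1(C)C`: here C8-C5 and C7-C4 form, and C5-C4 drops to a single bond and C8-N2 to a double bond. No single bond of either molecule breaks in either path. Each product, `CC(C)O[C@H]1C=NCC1(C)C` on path 2 and `CC(C)O[C@H]1CN=CC1(C)C` on path 1, holds a five-membered ring with one nitrogen atom in it. In `CC(C)O[CH:4]=[C:5](C)C`, C4 carries the isopropoxy group and one hydrogen, and C5 carries two methyl groups. In `[CH:8]#[N+:2][CH2-:7]`, the chain of C8, N2 and C7 ends in C8 with one hydrogen and in C7 with two. The fork is a matter of pairing: C8 meets C4 and C7 meets C5, or C8 meets C5 and C7 meets C4. For what comes next, charges are IAO charges and bond orders are Wiberg bond orders in the IAO basis, at B3LYP-D3(BJ)/def2-SVP. As drawn, N2 bears the positive formal charge and C7 the negative one, and both paths begin from this one arrangement. How far have the new bonds come at each transition state, and how evenly? Where does charge sit on the four reacting carbons at each saddle point? How high is each barrier, and which path has the smaller one?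

Path 2 comes first. On average the two forming bonds stand at 28% of their change in bond order at the transition state of path 2. On the alkene carbons of that structure, the calculation finds C4 with a charge of 0.05 e and C5 with a charge of -0.04 e. Path 1 is next, with the pairing reversed. On average the two forming bonds stand at 26% of their change in bond order at the transition state of path 1, and at the transition state of path 1, C8-C5 and C7-C4 are about equally far along. Its alkene carbons show C4 with a charge of 0.01 e at the transition state of path 1 and C5 with a charge of -0.01 e. The transition state is early in both paths.

Now the height of each saddle point. Unless the sentence names something else, read every energy as electronic energy at ωB97M-V/def2-TZVP on geometries from B3LYP-D3(BJ)/def2-SVP in the gas phase and every barrier as measured from the separated molecules. On that footing, going from path 1 to path 2 lowers the barrier in electronic energy above the separated molecules at ωB97M-V/def2-TZVP//B3LYP-D3(BJ)/def2-SVP in the gas phase by 1.4 kcal/mol, from 13.5 kcal/mol to 12.1 kcal/mol. Path 2 is favoured over path 1, of the paths computed. For the overall change from molecules to ring, the reaction energy in electronic energy between the separate, relaxed molecules of the two sides at ωB97M-V/def2-TZVP//B3LYP-D3(BJ)/def2-SVP in the gas phase on path 1, -72.2 kcal/mol, and that on path 2, -71.4 kcal/mol, are about the same. The pair also has a second set of barriers: the barrier in electronic energy above the separated molecules at B3LYP-D3(BJ)/def2-SVP in the gas phase on path 1, 10.6 kcal/mol, is higher than that on path 2, 9.0 kcal/mol.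

What sets the two saddle points apart? The progress of the forming bonds is one question, and here the mean share of their change in bond order that the two forming bonds have made at the transition state of path 1, 26%, and that at the transition state of path 2, 28%, are about the same. How evenly do the two bonds form on each path? In the calculation, the synchronicity at the transition state of path 2, 0.87, is smaller than that at the transition state of path 1, 0.99. Attention then turns to the two ends of the chain that enter the ring. The charge on C7 at the transition state of path 2, -0.19 e, is more positive than that at the transition state of path 1, -0.26 e. The charge on C8 at the transition state of path 1, -0.10 e, is more positive than that at the transition state of path 2, -0.19 e. Does the charge on C8 at the transition state go along with the barrier in this pair? In this pair the lower barrier in electronic energy above the separated molecules at ωB97M-V/def2-TZVP//B3LYP-D3(BJ)/def2-SVP in the gas phase goes with the more negative charge on C8 at the transition state.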